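You have exactly what the forecaster had: the structures, the bonds that change, the level and the medium. The numbers of the calculation stayed hidden from it, so it knew of no energy and of no length. Here is the step as drawn: `N#C[C:3]1=[C:2](C#N)[C@@:10]2(c3ccoc3)[CH:9]=[CH:6][C@@H:1]1[CH2:7][CH2:8]2>>N#C[c:3]1[c:2](C#N)[c:10](-c2ccoc2)[cH:9][cH:6][cH:1]1.[CH2:7]=[CH2:8]`. The step drawn here, read from left to right, is a retro-Diels-Alder loss of an alkene from a bicyclooctadiene to an arene.

Read the left side with me. C1 and C10 are bridgeheads, and three bridges join them. One bridge is C3 and C2, joined by a double bond, and each of these two carbons bears a cyano group. The second bridge is C6 and C9, also joined by a double bond. The third is the pair of methylene carbons C7 and C8. C1 bears a hydrogen, while C10 is quaternary and bears a furyl group. Now the right side. Two bonds break, C10-C8 and C1-C7. C7-C8 rises to a double bond in the same step, and the methylene pair leaves as the alkene `C=C`. The six-membered ring of C1, C3, C2, C10, C9 and C6 stays behind as the arene `N#Cc1cccc(-c2ccoc2)c1C#N`.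

What barrier would you guess from this alone? The forecaster reasoned that gaining the arene ring should give a large driving force, and that this should pull the barrier down. It also reasoned that two carbon-carbon single bonds would have to break in concert, and that this should keep a barrier in place. It guessed a single figure for the free-energy barrier.

Would the two bonds stretch alike? The forecaster judged that they would differ. It reasoned that a developing radical or partial charge at C10 should be stabilized by conjugation with the furyl group and the cyano-bearing alkene. It expected C10-C8 to be clearly longer than C1-C7 at the transition state, and it guessed a length for each.

And where on the path should the transition state sit? The forecaster thought that the strong exergonicity would tend to make it early. It argued that both bonds would have to stretch well past their equilibrium lengths before the ring could relax, and that this would keep it roughly midway. It expected a central transition state.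

Now you can open the calculation. The path has a single stage.

Start with the bond from the quaternary bridgehead. The optimised structures have C10-C8 at 1.59 Å at the reactant end of the path and C10-C8 at 2.19 Å at the transition state. The forecast of 2.35 Å for C10-C8 was 0.16 Å too long.

What about the bond from the other bridgehead? Here the computed path runs from C1-C7 at 1.57 Å at the reactant end of the path to C1-C7 at 2.01 Å at the transition state. The forecast of 2.15 Å for C1-C7 was 0.14 Å too long, which counts as a hit.

Set the two side by side: C1-C7 at the transition state, 2.01 Å, is shorter than C10-C8, 2.19 Å.

How high is the climb, and what lies at its far end? Barriers are counted from the minimum at the reactant end of the path; unless something else is named they are given in free energy (low modes after Grimme, 1 atm), in the gas phase, at ωB97M-V/def2-TZVP//B3LYP-D3(BJ)/def2-SVP.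

Take the two ends of the path. The computed step has a reaction energy in free energy (low modes after Grimme, 1 atm) between the minima at the two ends of the path at ωB97M-V/def2-TZVP//B3LYP-D3(BJ)/def2-SVP in the gas phase that comes to -8.9 kcal/mol.

Then the saddle point itself, which you can compare across several methods. The barrier in free energy (low modes after Grimme, 1 atm) above the minimum at the reactant end of the path in the gas phase, always with the saddle point and the minima on both sides as optimised at B3LYP-D3(BJ)/def2-SVP, comes to 23.1 kcal/mol at B3LYP-D3(BJ)/def2-SVP, 20.7 kcal/mol at B3LYP-D3(BJ)/def2-TZVP, 28.8 kcal/mol at M06-2X/6-31G(d), 29.1 kcal/mol at PBE0-D3(BJ)/def2-SVP and 30.2 kcal/mol at ωB97M-V/def2-TZVP. The blind forecast of 34.0 kcal/mol for the barrier in free energy (low modes after Grimme, 1 atm) above the minimum at the reactant end of the path at ωB97M-V/def2-TZVP//B3LYP-D3(BJ)/def2-SVP in the gas phase was 3.8 kcal/mol too high.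

That leaves the question of how far the bonds have come. By bond order is meant the Wiberg bond order in the IAO basis, by charge the IAO charge, at B3LYP-D3(BJ)/def2-SVP.

Take the two breaking bonds: the saddle point gives a bond order of 0.41 for C10-C8 at the transition state and a bond order of 0.52 for C1-C7. Look at the departing pair, where you find a bond order of 1.41 for C7-C8. Inside the ring you find a bond order of 1.47 for C2-C3 and a bond order of 1.69 for C6-C9.

Now put the progress in percentages. C10-C8 has made 55% of its change in bond order, and C1-C7 has made 46% of its change in bond order. The two breaking bonds have made 50% of their change in bond order on average.

So where does the saddle point lie? The blind forecast that the transition state would be central holds: this is a central transition state.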